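What does it do to this ring closure if the group on the alkene is tert-butyl in one case and propyl in the other?

Let us begin with the drawings, because they already tell us a good deal. The tert-butyl member is `[CH2:2]=[NH+:3][CH2-:1].CC(C)(C)[CH:7]=[CH2:8]>>CC(C)(C)[C@@H:7]1[CH2:1][NH:3][CH2:2][CH2:8]1`, and the propyl member is `[CH2:2]=[NH+:3][CH2-:1].CCC[CH:7]=[CH2:8]>>CCC[C@H:7]1[CH2:1][NH:3][CH2:2][CH2:8]1`. In the dipole, N3 stands between the two carbon ends C1 and C2. The alkene brings C7 and C8. Two bonds form, C2-C8 and C1-C7, and a five-membered ring closes. The varied group stands directly on C7, an atom that takes part in a new bond, while C8 carries only hydrogens. In the tert-butyl member, the atom joined to C7 carries three methyl groups. In the propyl member, that atom carries an ethyl chain and two hydrogens.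

Now look at this as the forecaster did, from the structures alone. One would expect no electronic difference worth speaking of between two plain alkyl groups. The forecaster reasoned that the comparison would come down to the room around C7. The forecaster pictured a flexible propyl chain that would rotate away from the incoming C1. The forecaster expected the three methyl groups of the tert-butyl group to stay rigidly packed around C7, with one of them close to C1 whichever way the group turned. That closeness should cost energy at the transition state. The forecaster expected the propyl member to have the lower barrier, and it guessed a definite gap between the two.

For the numbers, the level is ωB97M-V/def2-TZVP//B3LYP-D3(BJ)/def2-SVP in the gas phase, the energies are given in electronic energy and a barrier is counted from the separated molecules, unless something else is named. On the order of the two members: the blind forecast that the propyl member would have the lower barrier holds: the barrier in electronic energy above the separated molecules at ωB97M-V/def2-TZVP//B3LYP-D3(BJ)/def2-SVP in the gas phase for the tert-butyl member, 2.4 kcal/mol, is higher than that for the propyl member, 1.0 kcal/mol. The blind forecast of 2.0 kcal/mol for the gap by which the propyl member would lie below the other, both barriers taken in electronic energy above the separated molecules at ωB97M-V/def2-TZVP//B3LYP-D3(BJ)/def2-SVP in the gas phase, came out 0.6 kcal/mol too large, which counts as a hit. Set side by side in the calculation, the barrier in electronic energy above the separated molecules at ωB97M-V/def2-TZVP//B3LYP-D3(BJ)/def2-SVP in the gas phase of the propyl member lies 1.4 kcal/mol below that of the tert-butyl member.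

Now to the transition states, both exo, with the reacting atoms in a ring of five. The varied group stands on C7. The bond to look at next is therefore C1-C7. In the optimised structures, C1-C7 at the transition state of the tert-butyl member, 2.56 Å, is longer than that bond at the transition state of the propyl member, 2.50 Å. The other new bond, C2-C8, belongs beside it within each member. C1-C7 at the transition state of the tert-butyl member, 2.56 Å, is longer than C2-C8, 2.45 Å, while C2-C8 at the transition state of the propyl member, 2.48 Å, and C1-C7, 2.50 Å, are about the same.

Before we ask how far the bonds have come, one convention: the charges are IAO charges and the bond orders are of Wiberg's kind, in the IAO basis, at B3LYP-D3(BJ)/def2-SVP. On that measure, at the transition state of the tert-butyl member, C2-C8 and C1-C7 are about equally far along. Likewise, C2-C8 and C1-C7 are about equally far along at the transition state of the propyl member. Placed along the path, the transition state is early in both members. Turning to the four carbon atoms of the new ring that take part in the new bonds, the two members are about the same in the charge on C2, the charge on C1, the charge on C8 and the charge on C7, all at the transition state.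

As for where the step ends, the reaction energy in electronic energy between the separate, relaxed molecules of the two sides at ωB97M-V/def2-TZVP//B3LYP-D3(BJ)/def2-SVP in the gas phase for the tert-butyl member, -72.1 kcal/mol, and that for the propyl member, -72.4 kcal/mol, are about the same. A second pair of barriers stands beside the first: the barrier in electronic energy above the separated molecules at B3LYP-D3(BJ)/def2-SVP in the gas phase for the tert-butyl member, 0.0 kcal/mol, is higher than that for the propyl member, -1.1 kcal/mol.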